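How high is the saddle point on the way to this ring, and where does it lie between the two molecules and the product?

We write the step on the board: `C[C:9](C)=[S+:4][O-:3].CCOC[C:5]#[CH:7]>>CCOC[C:5]1=[CH:7][C:9](C)(C)[S:4][O:3]1`.

The step drawn here, read from left to right, is a 1,3-dipolar cycloaddition of a sulfine (a thiocarbonyl oxide) to an alkyne.

Partner A is `C[C:9](C)=[S+:4][O-:3]`, which bears O3, S4 and C9, and partner B is `[CH:7]#[C:5]COCC`, which bears C5 and C7.

Let us read the drawing. In partner A, S4 carries a formal plus charge and O3 a formal minus charge, and C9 bears two methyl groups. In partner B, C7 is the terminal alkyne carbon with its hydrogen, and C5 bears the ethoxymethyl group. Two bonds form, C9-C7 and O3-C5, and C5, C7, C9, S4 and O3 end up in a ring of five atoms. C9-S4 drops to a single bond. The C7-C5 triple bond is drawn double in the product.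

Now we bring the partners together. How long are the two new contacts at the saddle point? The optimised structure, with a single imaginary frequency of 425i cm-1, has 2.15 Å for C9-C7 and 2.25 Å for O3-C5 at the transition state. The ring in the product has a C9-C7 distance of 1.51 Å at the product end of the path and an O3-C5 distance of 1.36 Å.

How far has each bond come in terms of electrons? The bond orders are of Wiberg's kind, in the IAO basis and the charges are IAO charges, at B3LYP-D3(BJ)/def2-SVP. C9-C7 has covered 37% of the way to its product bond order at the transition state, and O3-C5 has covered 24% of the way to its product bond order. The two forming bonds have made 30% of their change in bond order on average. This is an early transition state. Along the whole path, the path has a single stage.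

Which partner gives electrons? Partner B has given up 0.04 e of charge at the transition state, and partner A has taken up 0.04 e of charge at the transition state. The frontier orbitals offer a second view: the gap from the HOMO of partner A to the LUMO of partner B at B3LYP-D3(BJ)/def2-SVP, 6.9 eV, is larger than the gap from the HOMO of partner B to the LUMO of partner A at B3LYP-D3(BJ)/def2-SVP, 5.5 eV.

Next we turn to energies. Energies are given in electronic energy at ωB97M-V/def2-TZVP//B3LYP-D3(BJ)/def2-SVP in the gas phase and a barrier is counted from the separated molecules, unless something else is named. What does it cost to bend each partner into shape? The electronic distortion energy of partner A at B3LYP-D3(BJ)/def2-SVP in the gas phase, 16.2 kcal/mol, is larger than that of partner B, 10.3 kcal/mol. What comes back from the contact between them? The 16.2 kcal/mol of electronic energy to distort partner A, the 10.3 kcal/mol of electronic energy to distort partner B and the electronic interaction energy of -13.4 kcal/mol between them add up to the barrier of 13.1 kcal/mol in electronic energy above the separated molecules at B3LYP-D3(BJ)/def2-SVP in the gas phase.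

How high is the climb, then? In the calculation, the step has a barrier that comes to 23.2 kcal/mol in electronic energy above the separated molecules at ωB97M-V/def2-TZVP//B3LYP-D3(BJ)/def2-SVP in the gas phase.

And where does the step end? The calculation gives a reaction energy that comes to -50.0 kcal/mol in electronic energy between the separate, relaxed molecules of the two sides at ωB97M-V/def2-TZVP//B3LYP-D3(BJ)/def2-SVP in the gas phase.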